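How close can a forecast from the structures alone come to this step's barrier and transition state?

Start with what the forecaster could see, and what it could not. It had the drawn reaction, `C/[N+:9]([CH2-:1])=[CH:7]\c1ccc(F)cc1.Cl[C:8]#[CH:5]>>C[N:9]1[CH2:1][CH:5]=[C:8](Cl)[C@H:7]1c1ccc(F)cc1`, along with the bonds that change, the level and the medium, and it saw no number from the calculation. As drawn, from left to right, this step is a 1,3-dipolar cycloaddition of an azomethine ylide to an alkyne. Partner A is `[CH2-:1]/[N+:9](C)=[CH:7]/c1ccc(F)cc1`, which bears C1, C7 and N9, and partner B is `[CH:5]#[C:8]Cl`, which bears C5 and C8.

Read the drawing first. Two bonds form, C7-C8 and C1-C5. The drawn product has a five-membered ring of N9, C1, C5, C8 and C7, with the chlorine on C8, the fluorophenyl ring on C7 and the methyl group on N9. The triple bond between C5 and C8 is a double bond in that ring, and the double bond between C7 and N9 is a single bond.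

The forecaster reasoned that partner A would carry a high-lying filled frontier orbital. It expected donation from that orbital into the empty pi orbital of partner B. It judged partner B to be only weakly activated. It expected a barrier above that of a strongly electron-poor alkyne and below that of a plain alkyne.

The forecaster expected the two new bonds to form out of step. It reasoned that C1 would be open to attack and would hold much of the charge. It thought that the fluorophenyl ring on C7 would spread out that carbon's charge and obstruct the approach. It reasoned that the chlorine on C8 would make the terminal C5 the more electrophilic end. The forecaster concluded that C1-C5 would be the more advanced bond and that C7-C8 would trail it. The forecaster reasoned that the closure would release a great deal of energy, so it expected the transition state to come early while both forming bonds were still long.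

Now go to the optimised saddle point, and take the contact at the aryl-bearing carbon. Here the structure has C7-C8 measuring 2.58 Å at the transition state. The forecast of 2.45 Å for C7-C8 was 0.13 Å too short, which counts as a hit. The contact at the methylene end comes next, with C1-C5 measuring 2.57 Å. The forecast of 2.20 Å for C1-C5 was 0.37 Å too short. For scale, the path ends with C7-C8 measuring 1.51 Å at the product end of the path and C1-C5 measuring 1.50 Å.

To judge progress along the path we need two terms: by bond order is meant the Wiberg bond order in the IAO basis, by charge the IAO charge, at B3LYP-D3(BJ)/def2-SVP. Bond by bond, the saddle point has C7-C8 with a bond order of 0.15 at the transition state and C1-C5 with a bond order of 0.17. The two forming bonds have made 15% of their change in bond order on average. The blind forecast that the transition state would be early holds: this is an early transition state. The path has a single stage, and along the path C1-C5 and C7-C8 change together. At the transition state, C1-C5 and C7-C8 are about equally far along, with a synchronicity of 0.95 at the transition state. The two bonds form more nearly in step than the forecaster expected.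

The frontier orbitals come next: the gap from the HOMO of partner A to the LUMO of partner B at B3LYP-D3(BJ)/def2-SVP, 5.3 eV, is smaller than the gap from the HOMO of partner B to the LUMO of partner A at B3LYP-D3(BJ)/def2-SVP, 6.4 eV. On the charge side, partner A has given up 0.13 e of charge at the transition state, and partner B has taken up 0.13 e of charge at the transition state.

That leaves the energies, and one convention for them: here the level is ωB97M-V/def2-TZVP//B3LYP-D3(BJ)/def2-SVP in the gas phase, energies are told in electronic energy and a barrier is measured from the complex of the two partners, save where something else is named. What does it cost to bend the partners into their saddle-point shapes? The electronic distortion energy of partner B at B3LYP-D3(BJ)/def2-SVP in the gas phase, 6.2 kcal/mol, is larger than that of partner A, 2.8 kcal/mol. Set against this stands an electronic interaction energy of -12.4 kcal/mol between the two distorted partners at the transition state at B3LYP-D3(BJ)/def2-SVP in the gas phase. The whole step ends at a -91.0 kcal/mol reaction energy in electronic energy between the minima at the two ends of the path at ωB97M-V/def2-TZVP//B3LYP-D3(BJ)/def2-SVP in the gas phase. How high is the climb on the way there? With the saddle point and the minima on both sides kept as optimised at B3LYP-D3(BJ)/def2-SVP, the barrier in electronic energy above the complex of the two partners in the gas phase comes to 2.8 kcal/mol at B3LYP-D3(BJ)/def2-SVP, 3.3 kcal/mol at B3LYP/6-31G(d), 1.8 kcal/mol at PBE0-D3(BJ)/def2-SVP, 3.5 kcal/mol at ωB97X-D/def2-SVP and 3.1 kcal/mol at ωB97M-V/def2-TZVP. The blind forecast of 13.0 kcal/mol for the barrier in electronic energy above the complex of the two partners at ωB97M-V/def2-TZVP//B3LYP-D3(BJ)/def2-SVP in the gas phase was 9.9 kcal/mol too high.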